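`CO[C:1]([O:8][CH2:7][C:3](c1ccccc1)=[CH2:4])=[S:9]>>CO[C:1](=[O:8])[S:9][CH2:4][C:3](c1ccccc1)=[CH2:7]`

`CO[C:1]([O:8][CH2:7][C:3](CC(C)C)=[CH2:4])=[S:9]>>CO[C:1](=[O:8])[S:9][CH2:4][C:3](CC(C)C)=[CH2:7]`

As drawn, from left to right, either reaction is a [3,3] rearrangement of an O-allylic thiono compound to the S-allylic thiolo compound, drawn as one step.

The same reacting chain of six atoms runs through the phenyl member and the isobutyl member. In each starting molecule, C1 carries a methoxy group, a double bond to S9 and a single bond to O8. O8 is joined to the methylene carbon C7, C7 is joined to C3, and C3 has a double bond to the terminal methylene carbon C4. S9 and C4 are the two ends of this chain. In both reactions, S9-C4 forms and O8-C7 breaks. In the same step, C1-O8 rises to a double bond, S9-C1 drops to a single bond, C7-C3 rises to a double bond and C3-C4 drops to a single bond. The one group that is changed sits on C3: a phenyl ring in the phenyl member, an isobutyl group in the isobutyl member. C3 is the middle carbon of the allyl unit, next to C4 and C7, the two atoms where a bond forms and a bond breaks. In each product, C1 holds the methoxy group, a carbonyl double bond to O8 and a single bond to S9. S9 is bonded to C4, and C3 keeps its group and has a terminal double bond to C7.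

A gap is called only where it is larger than 1.0 kcal/mol; every barrier below is an electronic energy in the gas phase; each structure is the one optimised at B3LYP-D3(BJ)/def2-SVP, whatever the level of its energy; the zero of both barriers is the reactant at its lowest located minimum.

The phenyl member's barrier stands at 23.7 kcal/mol and the isobutyl member's at 26.7 kcal/mol at B3LYP-D3(BJ)/def2-SVP; the gap is 3.0 kcal/mol, and the lower barrier is the phenyl member's.

At ωB97M-V/def2-TZVP, the phenyl member has a barrier of 29.3 kcal/mol and the isobutyl member one of 32.2 kcal/mol: the two lie 2.9 kcal/mol apart, and the phenyl member has the lower barrier.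

Set against B3LYP-D3(BJ)/def2-SVP, ωB97M-V/def2-TZVP moves the phenyl member's barrier by +5.6 kcal/mol and the isobutyl member's by +5.5 kcal/mol; with its sign, as the isobutyl member's barrier less the phenyl member's, the gap reads +3.0 kcal/mol and then +2.9 kcal/mol: a move of 0.1 kcal/mol.

Across 143 counted pairs of 121 reactions in this class, the same change of level moves a barrier by 5.1 kcal/mol in the median and a pair's gap by 0.4 kcal/mol, sizes without sign; eight of ten gaps move by 0.8 kcal/mol or less; where the gap is called at B3LYP-D3(BJ)/def2-SVP, in 79 pairs, the order holds at ωB97M-V/def2-TZVP in 68, turns in none and is too close to call in 11; the count holds this pair too.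

Should a further pair of this class come up, what the gap is at B3LYP-D3(BJ)/def2-SVP serves as the estimate at ωB97M-V/def2-TZVP, and 0.8 kcal/mol is what eight of ten keep within; a barrier by itself moves by 5.1 kcal/mol in the median, at least twice as far as a gap (0.4 kcal/mol); these numbers leave aside how near either level comes to the truth.

The gap of this pair moves by 0.1 kcal/mol, which lies within the 0.8 kcal/mol of eight in ten; the pair's order holds: the phenyl member has the lower barrier at B3LYP-D3(BJ)/def2-SVP and at ωB97M-V/def2-TZVP.

How often such an estimate holds was counted on some computed cases of the class; for further cases it may hold less often.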